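An acetyl group sits on one terminal nitrogen of a chain of three nitrogens, methyl groups sit on the central nitrogen and on the other terminal nitrogen, and a methyl ester sits on one carbon of the alkene: `CC(=O)[N-:2]/[N+:4](C)=[N:3]/C.COC(=O)[CH:6]=[CH2:5]>>COC(=O)[C@@H:6]1[N:3](C)[N:4](C)[N:2](C(C)=O)[CH2:5]1`. The step drawn here, read from left to right, is a 1,3-dipolar cycloaddition of an azimine to an alkene.

The azimine `CC(=O)[N-:2]/[N+:4](C)=[N:3]/C` is an open chain that runs N2, N4, N3. N2 is the terminal atom bearing the acetyl group; it is drawn with a formal negative charge and is joined to N4 by a single bond. N4, the central atom, bears a methyl group and the formal positive charge, and a double bond joins it to N3. N3, the other terminal atom, bears the second methyl group. The alkene `COC(=O)[CH:6]=[CH2:5]` is methyl acrylate. C6 bears one hydrogen and the ester group, attached through its carbonyl carbon; C5 is the methylene end, with two hydrogens. A double bond joins C6 to C5.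

Two bonds form between the two molecules. The new bond N3-C6 links the methyl-bearing terminal nitrogen to the ester-bearing carbon, and the new bond N2-C5 links the acetyl-bearing terminal nitrogen to the methylene end. In the same step N3-N4 drops to a single bond, and C6-C5 drops to a single bond. The shape of the transition state is endo, with the ester carbonyl group s-cis to the C6-C5 double bond. The product `COC(=O)[C@H:6]1[CH2:5][N:2](C(C)=O)[N:4](C)[N:3]1C` is a neutral, saturated five-membered ring of three nitrogens and two carbons, and C6 is drawn in it as a stereocentre.

Both barriers are electronic energies in the gas phase, counted from the complex of the two partners, on geometries from B3LYP-D3(BJ)/def2-SVP. Counted from the separated molecules this step's barrier at B3LYP-D3(BJ)/def2-SVP is negative, -3.6 kcal/mol: the two first bind to a complex 10.6 kcal/mol below them, and the saddle point still lies below where they started; so the barriers here count from that complex. One caution: in a basis of this size each partner borrows the other's basis functions once the two are close, which lowers the complex and the transition state by a few kcal/mol against the separated molecules (basis-set superposition). From B3LYP-D3(BJ)/def2-SVP to ωB97M-V/def2-TZVP this step's barrier goes from 7.0 kcal/mol to 11.0 kcal/mol: by +4.0 kcal/mol. Of its class 186 steps are computed alike: for them that move has a median of +4.7 kcal/mol, and eight of ten lie between +2.8 kcal/mol and +6.3 kcal/mol: this step lies inside that span. The barrier at B3LYP-D3(BJ)/def2-SVP with the class's median added came within 1.9 kcal/mol of the barrier at ωB97M-V/def2-TZVP in eight of ten or more of these steps: allow for as much on a next step of the class. On this step itself 7.0 kcal/mol with the median added gives 11.7 kcal/mol, 0.7 kcal/mol from the 11.0 kcal/mol at ωB97M-V/def2-TZVP: within that allowance; taken as it is, the barrier at B3LYP-D3(BJ)/def2-SVP misses that at ωB97M-V/def2-TZVP by 4.0 kcal/mol; this step is itself among the 186 steps counted.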